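How high is the barrier for `C[SiH:8](C)[O:1]/[CH:4]=[CH:9]\[CH:7]=[N:3]\c1ccc(Br)cc1>>C[SiH:8](C)[N:3](c1ccc(Br)cc1)/[CH:7]=[CH:9]\[CH:4]=[O:1]`, and how far does that height depend on what surrounds the molecule?

Start with the bonds that have to be made and broken: N3-Si8 forms and O1-Si8 breaks. One bond is made and one is lost, both at the same silicon atom. Si8 carries two methyl groups and one hydrogen, and these three stay on it throughout; its fourth partner changes from O1 to N3.

Take the next part slowly and walk along what lies between those two atoms. O1 is bound to C4, C4 to C9, C9 to C7 and C7 to N3, which makes a chain of three carbons with an oxygen at one end and a nitrogen at the other. As drawn, the reactant has double bonds between C4 and C9 and between C7 and N3, so the nitrogen end is an imine, and N3 also bears the bromophenyl ring. An oxygen without silicon takes a second bond to C4, and a nitrogen with silicon on it keeps three single bonds. The double bonds therefore shift along the chain: C4-O1 rises to a double bond, C7-C9 rises to a double bond, N3-C7 drops to a single bond and C9-C4 drops to a single bond.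

What comes out is an aldehyde at C4, with a carbon-carbon double bond between C7 and C9, and with N3 carrying the silicon, the ring and C7. Neither structure has a formal charge, and the two are isomers: the same atoms, joined differently. The central double bond is drawn with its two chain neighbours on the same side in both structures. The aryl ring has six carbons and a bromine opposite its point of attachment, and none of its bonds changes. All of this is one step, with one saddle point between the two minima, and the height of that saddle point is what you asked about.

Energies are electronic, at B3LYP-D3(BJ)/def2-SVP; the barrier is counted from the minimum at the reactant end of the path; each number in a solvent rests on single points at the gas-phase geometries and is set against the gas phase; 0.5 kcal/mol or less counts as about the same. For this transfer of Si8 from O1 to N3, the calculation finds a barrier of 7.7 kcal/mol in the gas phase. For acetonitrile, the conductor-like model lowers the barrier by 1.3 kcal/mol; SMD lowers it by 1.5 kcal/mol. For toluene, the conductor-like model lowers the barrier by 0.7 kcal/mol; SMD lowers it by 0.6 kcal/mol. Of the two solvents in the conductor-like model, acetonitrile gives the lower barrier, by 0.6 kcal/mol. By charge is meant the IAO charge. The labelled atoms are the silicon Si8, the oxygen O1, the nitrogen N3 and the three chain carbons C4, C9 and C7 as drawn: N3-Si8 forms, O1-Si8 breaks, C7-C9 rises to a double bond, C4-O1 rises to a double bond, N3-C7 drops to a single bond and C9-C4 drops to a single bond. Signs aside, the labelled atoms bear about as much charge at the transition state as at the reactant end of the path. Take 100 steps computed alike whose labelled atoms bear about as much charge, signs aside, at the transition state: acetonitrile in the conductor-like model lowers the barrier in 47 of them, leaves it about the same in 35 and raises it in 18; this step is among the 47 with the lower barrier; in SMD acetonitrile lowers this step's barrier.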